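`CC(=O)[C:6]#[N+:4][O-:7].CN(C)C(=O)[C:5]#[N:1]`

Each reacting carbon has a carbonyl group right beside it: C6 of `CC(=O)C#[N+][O-]` bears an acetyl group, and C5 of `CN(C)C(=O)C#N` bears a dimethylamide group, attached through that group's carbonyl carbon. The step as drawn is `CC(=O)[C:6]#[N+:4][O-:7].CN(C)C(=O)[C:5]#[N:1]>>CC(=O)[c:6]1[n:4][o:7][c:5](C(=O)N(C)C)[n:1]1`. As drawn, from left to right, this step is a 1,3-dipolar cycloaddition of a nitrile oxide to a nitrile.

In the nitrile oxide, C6 is triple-bonded to N4, and N4 is bonded to O7; N4 carries a formal plus charge and O7 a formal minus charge. In the nitrile, C5 is triple-bonded to N1, and N1 has no other neighbour. The product `CC(=O)[c:6]1[n:4][o:7][c:5](C(=O)N(C)C)[n:1]1` is one neutral molecule with a ring of five atoms, in the order C6, N4, O7, C5, N1. Two bonds are new on this side: C6-N1 joins the carbon of the nitrile oxide to the nitrogen of the nitrile, and O7-C5 joins the oxygen of the nitrile oxide to the carbon of the nitrile. C6-N4 and N1-C5, triple in the reactants, are drawn double in the ring. The formal charges on N4 and O7 are gone from the drawing. C6 now has two nitrogen neighbours in the ring, N4 and N1, and C5 has O7 and N1.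

A reaction energy is the difference between the separate, relaxed molecules of the two sides; the geometries come from B3LYP-D3(BJ)/def2-SVP and stay the same at both levels; the energies are electronic, in the gas phase. For this step the calculation gives a reaction energy of -52.8 kcal/mol at B3LYP-D3(BJ)/def2-SVP and of -46.7 kcal/mol at B3LYP-D3(BJ)/def2-TZVP; that is a shift of +6.1 kcal/mol. Over 66 counted steps of this class, the shift has its median at +5.7 kcal/mol; +4.7 kcal/mol to +6.2 kcal/mol holds eight of ten; this step, one of those counted, lies inside that span. As to a further step of the class, the reaction energy at B3LYP-D3(BJ)/def2-TZVP is estimated as the one at B3LYP-D3(BJ)/def2-SVP plus 5.7 kcal/mol, with a margin of 1.0 kcal/mol, as far as that span reaches from the median; it is the shift's spread that the margin measures: how near either level comes to the true value is another matter. For this step the rule yields -52.8 kcal/mol plus 5.7 kcal/mol, that is -47.1 kcal/mol; the calculation at B3LYP-D3(BJ)/def2-TZVP has -46.7 kcal/mol; the difference, 0.4 kcal/mol, is inside the margin.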